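Question: in the reaction `CC[C:1]#[N+:9][O-:2].N#C/[CH:8]=[CH:4]/Cl>>CC[C:1]1=[N:9][O:2][C@@H:8](C#N)[C@@H:4]1Cl`, which bonds change, and how high is the barrier of this step?

C1 carries an ethyl group and is triply bonded to N9. N9 carries a formal positive charge and is bonded to O2, which carries a formal negative charge. The reacting end of this partner is therefore an unbranched chain of three atoms, C1, N9 and O2, with carbon at one end and oxygen at the other. In the second partner, C8 carries a cyano group and one hydrogen, C4 carries a chlorine atom and one hydrogen, and a double bond joins these two carbons.

The product shows how the two partners are joined. C1 is bonded to C4, so the carbon with the ethyl group is attached to the carbon with the chlorine atom. O2 is bonded to C8, so the oxygen is attached to the carbon with the cyano group. The two ends of the chain have thus added across the two ends of the double bond. The product is a five-membered ring of C1, N9, O2, C8 and C4, in which nitrogen and oxygen are neighbours. It carries no formal charges, and C8 and C4 are drawn as stereocentres.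

Two bonds form in this step, C1-C4 and O2-C8, and neither partner sheds any atom. C1-N9 drops to a double bond, and C4-C8 drops to a single bond. At the saddle point the reacting atoms form a ring of five atoms.

No structure was relaxed in a solvent: each number there rests on single points at the gas-phase geometries and is set against the gas phase; energies are electronic, at B3LYP-D3(BJ)/def2-SVP, the barrier counted from the complex of the two partners; 0.5 kcal/mol or less counts as about the same. In the calculation this step has a barrier of 16.0 kcal/mol in the gas phase. Acetonitrile leaves the barrier unchanged to the tenth of a kcal/mol in the conductor-like model and lowers it by 0.6 kcal/mol in SMD: the first counts as about the same as in the gas phase. The ethyl group stays on C1 in the product. Toluene leaves the barrier unchanged to the tenth of a kcal/mol in the conductor-like model and raises it by 0.1 kcal/mol in SMD: both count as about the same as in the gas phase. In the conductor-like model the barrier comes out about the same in acetonitrile and in toluene: 0.0 kcal/mol apart. The charges are IAO charges. The labelled atoms are C1, N9 and O2 of the chain and C8 and C4 of the former double bond: C1-C4 and O2-C8 form, C1-N9 drops to a double bond and C4-C8 drops to a single bond. At the transition state the labelled atoms bear 0.13 e less charge, signs aside, than at the reactant end of the path. Take 100 steps computed alike whose labelled atoms bear over 0.10 e less charge, signs aside, at the transition state: acetonitrile in the conductor-like model lowers the barrier in 31 of them, leaves it about the same in 36 and raises it in 33; this step is among the 36 with about the same barrier; in SMD acetonitrile lowers this step's barrier.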